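`C[CH:1](C)[N@@H+:9](C#N)[O-:6]`

Let us take today's case from the bonds, and there are only two of them. C1-O6 forms and C1-N9 breaks. Nothing else on the skeleton is redrawn.

Look at the starting structure, `C[CH:1](C)[N@@H+:9](C#N)[O-:6]`. C1 is the central carbon of an isopropyl group, carrying two methyl groups and one hydrogen. It is attached to N9. What else does N9 carry? A hydrogen, a cyano group and O6, so it has four substituents and a formal positive charge. O6 is bonded to N9 alone and holds the formal negative charge. Now look at the product, `C[CH:1](C)[O:6][NH:9]C#N`. The isopropyl carbon sits on O6, while O6 is still joined to N9, and N9 keeps its hydrogen and its cyano group. Both formal charges are gone. So C1 moves from one atom to that atom's direct neighbour, and the nitrogen-oxygen link stays in place as drawn on both sides.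

That leaves you with questions which the drawings alone cannot settle. Where along the path does the transition state lie? How far has each of the two bonds come when the molecule gets there? How high is the barrier? And where do the atoms stand near the two ends of the stretch in which the bonds change?

Two conventions, and then we walk. For the bonds: by bond order is meant the Wiberg bond order in the IAO basis. For the energies: unless something else is named, an energy here is an electronic energy at B3LYP-D3(BJ)/def2-SVP in the gas phase, and a barrier is counted from the minimum at the reactant end of the path.

Start near the reactant end and keep your eye on C1, with N9 on one side of it and O6 on the other. In the calculation, at 7% of the stretch of the path in which the bonds change the electronic energy at B3LYP-D3(BJ)/def2-SVP in the gas phase is 38.5 kcal/mol above the minimum at the reactant end of the path, with C1-O6 at 2.16 Å (bond order 0.04), C1-N9 at 1.86 Å (0.62).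

Now move on to the top. Where is it? The computed path shows that the transition state comes at 24% of the stretch of the path in which the bonds change. How is that position to be judged? Judged by how far the bond changes have come, the transition state is early. Which of the two bonds has come further there? The bond orders say that at the transition state, C1-N9 is further along than C1-O6. You can pin down each bond by its own midpoint as well: C1-N9 reaches half of its change at 22% of the stretch of the path in which the bonds change, and C1-O6 reaches half of its change at 43% of that stretch. Is there any pause on the way? Along the path the bonds change in one stage.

How high is the top, then? The path itself has a barrier in electronic energy above the minimum at the reactant end of the path at B3LYP-D3(BJ)/def2-SVP in the gas phase that comes to 43.9 kcal/mol. A single-point energy on the same geometries yields a barrier in electronic energy above the minimum at the reactant end of the path at ωB97M-V/def2-TZVP//B3LYP-D3(BJ)/def2-SVP in the gas phase that comes to 46.0 kcal/mol.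

Finally, go on to the product end and look once again at the same three atoms, asking what distance now separates C1 from O6, what distance separates it from N9, and where the energy stands. There, at 96% of the stretch of the path in which the bonds change the electronic energy at B3LYP-D3(BJ)/def2-SVP in the gas phase is 10.0 kcal/mol below the minimum at the reactant end of the path, with C1-O6 at 1.65 Å (bond order 0.81), C1-N9 at 2.22 Å (0.01).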